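The ring of atoms in which the bonds change is built from the two partners in `CC(C)[N:3]=[N+:4]=[N-:9].NC(=O)[CH:7]=[CH2:2]>>CC(C)[N:3]1[N:4]=[N:9][C@H:7](C(N)=O)[CH2:2]1`. Start with isopropyl azide. Its three nitrogens make a chain: N3 carries the isopropyl group, N4 stands in the middle with a formal plus charge, and N9 is the free end with a formal minus charge. N3 and N4 are joined by a double bond, and so are N4 and N9. Now the acrylamide. Its double bond has two carbons: C7 carries the primary amide group and one hydrogen, and C2 is the methylene end.

Walk round the product as drawn. N3 still holds its isopropyl group and is now bonded to C2. C2 is joined to C7, C7 to N9, N9 to N4, and N4 back to N3, which gives a ring of five atoms as drawn. Every atom of both partners is still there, and the formal charges are gone. Two bonds form: N3-C2 forms at the methylene end, and N9-C7 forms at the carbon with the amide group. N3-N4 drops to a single bond, and C2-C7 drops to a single bond. The product as drawn has its double bond between N4 and N9.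

Note which way round the partners meet in this drawing. The nitrogen with the isopropyl group ends up on the methylene carbon, and the free end of the chain ends up on the carbon with the amide group. C7 is a stereocentre in the product, with hydrogen, the amide group, C2 and N9 around it. The amide group itself takes no part in the bond changes. At the saddle point the reacting atoms N3, N4, N9, C7 and C2 form a ring of five atoms, and in that structure the calculation has the amide carbonyl group s-cis to the reacting C2-C7 double bond. How high is the barrier to reach it?

Each number in a solvent rests on single points at the gas-phase geometries, in electronic energy at B3LYP-D3(BJ)/def2-SVP, and is set against the gas phase; the barrier is counted from the complex of the two partners; up to 0.5 kcal/mol counts as about the same. The calculation gives this step a barrier of 14.8 kcal/mol in the gas phase. The conductor-like model raises the barrier by 0.6 kcal/mol in acetonitrile and raises it by 0.4 kcal/mol in toluene: the second counts as about the same as in the gas phase. SMD raises the barrier by 0.3 kcal/mol in acetonitrile and leaves it unchanged to the tenth of a kcal/mol in toluene: both count as about the same as in the gas phase. For each solvent the two continuum models, the conductor-like one and SMD, give barriers within 0.5 kcal/mol of each other. By charge is meant the IAO charge. The labelled atoms are N3, N4 and N9 of the azide chain and C7 and C2 of the acrylamide, and at them N3-C2 forms, N9-C7 forms, N3-N4 drops to a single bond and C2-C7 drops to a single bond. The labelled atoms bear 0.28 e less charge, whatever its sign, at the transition state than at the reactant end of the path. Take 100 steps computed alike whose labelled atoms bear over 0.10 e less charge, signs aside, at the transition state: acetonitrile in the conductor-like model lowers the barrier in 31 of them, leaves it about the same in 36 and raises it in 33; this step is among the 33 with the higher barrier; in SMD acetonitrile leaves this step's barrier about the same.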